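A methyl group on one alkene carbon and a cyclic acetal on the other: that is what a synthetic chemist notices in `CC1=C(C2OCCO2)CS(=O)(=O)C1`, and the whole step, with its atoms labelled, is `C[C:1]1=[C:3](C2OCCO2)[CH2:7][S:9](=O)(=O)[CH2:2]1>>C[C:1]([C:3](C1OCCO1)=[CH2:7])=[CH2:2].O=[S:9]=O`. The step drawn here, read from left to right, is a cheletropic loss of sulfur dioxide from a 3-sulfolene to a diene. The starting material is a five-membered ring of four carbons and one sulfur. Going round it from the sulfur, the ring atoms are S9, the methylene carbon C2, the alkene carbon C1, the alkene carbon C3 and the methylene carbon C7, which closes back onto S9. C1 carries the methyl group. C3 carries the acetal carbon, which is bonded to two oxygens. A two-carbon bridge ties those oxygens together, and this gives a second five-membered ring. S9 carries two doubly bonded oxygens, and its only other neighbours are C2 and C7. Each of those two methylene carbons bears two hydrogens and no other group. The two sides of the ring differ by what stands next door: C2 has the methyl-bearing carbon as its neighbour, and C7 has the acetal-bearing carbon. Now the changes. C7-S9 breaks and C2-S9 breaks. C7-C3 rises to a double bond, C1-C2 rises to a double bond, and C3-C1 drops to a single bond. The acetal ring and the methyl group take no part in these changes. What comes out is the open-chain diene `[CH2:2]=[C:1](C)[C:3](=[CH2:7])C1OCCO1`, with new double bonds that end in the methylene carbons C2 and C7, and `O=[S:9]=O`, in which S9 bears only its two oxygens. Both barriers count from the reactant at its lowest located minimum, at B3LYP-D3(BJ)/def2-SVP in the gas phase, with geometries and harmonic frequencies of that level; in this class one molecule passes through the saddle point. Zero-point energy is what a molecule's vibrations keep at absolute zero; a barrier takes in its change from starting point to saddle point. This reaction's barrier: 19.2 kcal/mol in electronic energy, 17.6 kcal/mol with zero-point energy; the correction is -1.6 kcal/mol. 488 reactions of the class are counted: their median correction is -2.0 kcal/mol, and four of five run from -2.2 kcal/mol to -1.7 kcal/mol. For a further reaction of the class: its electronic barrier less 2.0 kcal/mol, margin 0.3 kcal/mol: enough in at least four of five counted reactions. For this reaction the median correction gives 17.2 kcal/mol, the computed barrier 17.6 kcal/mol: a gap of 0.4 kcal/mol, outside the margin. On the same geometries the more reliable ωB97M-V/def2-TZVP gives this step an electronic barrier of 35.4 kcal/mol.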